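Here is today's step on the board: `C[C@@:7]12[C@H](C3CCC3)C[C@@H:2]([N:5]=[N:1]1)[N:9]=[N:4]2>>C[C:7]1=[N:1][N:5]=[CH:2]C[C@H]1C1CCC1.[N:9]#[N:4]`. C7-N4 and N9-C2 are the two bonds that have to break, and no pair of atoms that starts unbonded ends up bonded. As drawn, from left to right, this step is a retro-Diels-Alder loss of dinitrogen from the bicyclic adduct of an azine and an alkene.

Take the reactant alone, `C[C@:7]12[N:1]=[N:5][C@H:2](C[C@H]1C1CCC1)[N:9]=[N:4]2`. What do you see when you walk round it? C7 and C2 are the two bridgeheads, and three bridges of two atoms each join them. One bridge is the pair N1 and N5, linked by a double bond, with N1 on C7 and N5 on C2. The second is the pair N4 and N9, also linked by a double bond, with N4 on C7 and N9 on C2. The third bridge is made of two carbons: a methine carbon on C7 and a methylene carbon on C2. Any two bridges, with the bridgeheads, make up a six-membered ring, so you can trace three such rings in this bicycle.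

What do the reacting atoms carry? C7 carries a methyl group and has no hydrogen. Its carbon neighbour in the third bridge carries a cyclobutyl group. C2 carries one hydrogen, and its carbon neighbour is the methylene carbon. The two bridgeheads therefore differ as drawn: a methyl group at one, a hydrogen at the other, and the cyclobutyl group next to the methyl-bearing end. N4 and N9 carry no substituent at all.

Where does each atom end up? N4 and N9 leave as dinitrogen, `[N:9]#[N:4]`, and N4-N9 rises to a triple bond. What stays behind is `C[C:7]1=[N:1][N:5]=[CH:2]C[C@H]1C1CCC1`, a single six-membered ring of C7, N1, N5, C2, the methylene carbon and the methine carbon. In that ring C7-N1 rises to a double bond. C2-N5 rises to a double bond as well. N5-N1 drops to a single bond. The methyl group stays on C7, the hydrogen stays on C2, and the methine carbon keeps its cyclobutyl group. One molecule goes in and two come out.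

A bond's progress is the share made of its change in Wiberg bond order from end to end of the path; the energies, electronic, in the gas phase, at B3LYP-D3(BJ)/def2-SVP, count from the minimum at the reactant end of the path. The barrier comes to 10.0 kcal/mol, the reaction energy to -34.6 kcal/mol. At the saddle point C7-N4 measures 1.83 Å (bond order 0.54) and N9-C2 measures 1.80 Å (bond order 0.57). On the mean the two breaking bonds have come 43% of their way at the saddle point; the 376 steps of its class computed alike show a median of 39%, eight of ten between 36% and 42%: this step lies at the upper edge of that span, within a point of its end. Of these steps the half with a reaction energy of -35.3 kcal/mol or under has its saddle points at a median of 38%, the other half at 39%: within a point of each other: in this class the two halves do not part; this step is of the less downhill half. Over 167 classes computed alike the classes' saddle points lie at a median of 26% in the most downhill third of the classes, by their median reaction energies (-107.9 kcal/mol to -35.0 kcal/mol), of 39% in the middle third and of 51% in the third at the uphill end (-7.8 kcal/mol to +38.4 kcal/mol); this step's class, at -35.3 kcal/mol, stands in the first third; for related steps textbooks know this direction, the more downhill the earlier the saddle point, as the Hammond postulate. A next step of this step's class has 3 points to allow for around the class's median: eight of ten or more of its steps keep within that.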